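`Cc1cc(-c2nc3cccnn3c2-c2ccn[c:1]([NH:3][C:6](=[O:2])[c:5]3cccnc3)c2)ccc1F`

I look first at what flanks the amide. On one side, N3 holds C1, a pyridine carbon with a ring nitrogen beside it, and N3 also carries H3. On the other side, C6 carries O2 and C5, and C5 belongs to a second pyridine ring. Farther out, the first pyridine hangs on a fused imidazole and pyridazine core, and that core also holds a phenyl ring with fluorine and methyl groups. Here is the whole molecule: `Cc1cc(-c2nc3cccnn3c2-c2ccn[c:1]([NH:3][C:6](=[O:2])[c:5]3cccnc3)c2)ccc1F`. No bond forms or breaks: this is a rotation about the carbon-nitrogen bond in an N-aryl amide. I mark C6-N3 as the axis. O2 and C5 stand at one end of it, H3 and C1 at the other. The drawing gives me bonds and leaves the angles open, so I write down my questions. Which neighbour sits by O2 at each end of the turn? How far does C6-N3 stretch on the way? Does N3 stay flat or fold? Does the pyridine on C5 stay still? What does the climb cost? The neural network potential OrbMol v2 gave both geometries and energies. I begin with the neighbours. The side of O2 is held by C1 in the form it leaves and by H3 in the form it reaches. I take the angles next. The dihedral angle O2-C6-N3-H3 is about 175° in the form it leaves, 83° in the transition state and about 15° in the form it reaches. The torsion O2-C6-N3-C1 reads -64° at the saddle, against about -5° in the form it leaves and about -150° in the form it reaches. At the saddle point C1 and H3 straddle the carbonyl plane and lean toward O2. Then I read the bonds. C6-N3 stands at 1.43 Å at the saddle, against 1.37 Å in the form it leaves and 1.38 Å in the form it reaches. OrbMol v2 stands in for ωB97M-V in def2-TZVPD. C6-O2 runs from 1.22 Å in the form it leaves to 1.20 Å at the saddle and to 1.21 Å in the form it reaches. I check the atom at the hinge. In the form it leaves the angle sum at N3 is 360°, at the transition state about 350°, in the form it reaches 358°. Last, I look at the outer pyridine. C6-C5 is 1.50 Å in the form it leaves, 1.49 Å in the transition structure and 1.49 Å in the form it reaches. A turn about C6-C5 comes with the motion. I am ready for the energies. Energies are gas-phase electronic energy, measured from the starting minimum. The climb costs a barrier of 11.1 kcal/mol. The path was traced from a single starting conformer. The second minimum sits 3.2 kcal/mol above the first. The same saddle also gives a barrier of 7.9 kcal/mol for the way back. Only one of the two paths over the top was computed.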